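Let us write on the board what has to be made and broken in `F/[CH:6]=[CH:4]/[CH:2]=[CH2:9].FC(F)(F)c1cccc([CH:1]=[O:3])c1>>FC(F)(F)c1cccc([C@H:1]2[C@@H:6](F)[CH:4]=[CH:2][CH2:9][O:3]2)c1`. C6-C1 forms, and C9-O3 forms. C1-O3 drops to a single bond. C6-C4 drops to a single bond, and so does C2-C9. C4-C2 rises to a double bond. The fluorine stays on C6, and the benzene ring with its trifluoromethyl group stays on C1. The new ring of the product holds six atoms: C1, C6, C4, C2, C9 and O3.

The step drawn here, read from left to right, is a hetero-Diels-Alder reaction of a diene with a heterodienophile.

The transition state in front of us is endo, and its reacting atoms form a ring of six atoms. So we have one saddle point and several ways of quoting its height. How high is it? Which kind of energy do we quote, and from which zero? How far apart do the candidates lie?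

To fix our terms, here the level is ωB97M-V/def2-TZVP//B3LYP-D3(BJ)/def2-SVP in the gas phase, energies are told in electronic energy and a barrier is measured from the separated molecules, save where something else is named. We start from the bare value: the saddle point has a barrier of 24.6 kcal/mol in electronic energy above the separated molecules at ωB97M-V/def2-TZVP//B3LYP-D3(BJ)/def2-SVP in the gas phase.

Zero-point energy is the next term on the board. Going from electronic energy to electronic energy with zero-point energy at B3LYP-D3(BJ)/def2-SVP in the gas phase raises the barrier, counted from the separated molecules, by 1.8 kcal/mol. That leaves us with a barrier of 26.4 kcal/mol in electronic energy with zero-point energy above the separated molecules at ωB97M-V/def2-TZVP//B3LYP-D3(BJ)/def2-SVP in the gas phase.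

The enthalpy of activation is the heat taken up at constant pressure in going from the separated molecules to the saddle point, thermal motion included. Here we write a barrier of 25.4 kcal/mol in enthalpy above the separated molecules at ωB97M-V/def2-TZVP//B3LYP-D3(BJ)/def2-SVP in the gas phase. Going from electronic energy to enthalpy at B3LYP-D3(BJ)/def2-SVP in the gas phase moves the barrier, counted from the separated molecules, by 0.8 kcal/mol: the two values count as about the same.

Then free energy. Going from electronic energy to free energy (harmonic, 1 atm) at B3LYP-D3(BJ)/def2-SVP in the gas phase raises the barrier, counted from the separated molecules, by 15.6 kcal/mol. On this scale we write a barrier of 40.2 kcal/mol in free energy (harmonic, 1 atm) above the separated molecules at ωB97M-V/def2-TZVP//B3LYP-D3(BJ)/def2-SVP in the gas phase.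

What about the low modes? Their treatment gives us a barrier of 41.0 kcal/mol in free energy (low modes after Grimme, 1 atm) above the separated molecules at ωB97M-V/def2-TZVP//B3LYP-D3(BJ)/def2-SVP in the gas phase.

The standard state is the remaining choice. With harmonic modes, the calculation arrives at a barrier of 38.3 kcal/mol in free energy (harmonic, 1 M) above the separated molecules at ωB97M-V/def2-TZVP//B3LYP-D3(BJ)/def2-SVP in the gas phase. With the low modes after Grimme, we write a barrier of 39.1 kcal/mol in free energy (low modes after Grimme, 1 M) above the separated molecules at ωB97M-V/def2-TZVP//B3LYP-D3(BJ)/def2-SVP in the gas phase.

And where does the step lead?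

The step has a -15.7 kcal/mol reaction energy in electronic energy between the minima at the two ends of the path at B3LYP-D3(BJ)/def2-SVP in the gas phase.

The step has a -19.2 kcal/mol reaction energy in electronic energy between the minima at the two ends of the path at ωB97M-V/def2-TZVP//B3LYP-D3(BJ)/def2-SVP in the gas phase.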